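The job in `O/[N:1]=[CH:3]/O.C[NH:8][CH2:7]C>>C[NH:8][CH:3](O)[N:1](O)[CH2:7]C` is to make N8-C3 and C7-N1 and to break C7-N8, while C3-N1 drops to a single bond. A class means here the same pattern of bonds that form, break or change their order, between the same elements; its members are steps of two public data sets, computed anew. Take the two molecules in turn. One partner, `O/[CH:3]=[N:1]/O`, holds a single carbon, C3, double-bonded to N1. C3 carries a hydroxyl group and a hydrogen, and N1 carries a hydroxyl group. The other partner, `C[CH2:7][NH:8]C`, is ethylmethylamine, a secondary amine. Its nitrogen, N8, carries a hydrogen, a methyl group and an ethyl group, and the ethyl group is attached through its methylene carbon, C7. Both partners are open chains, and no atom on either side of the reaction bears a formal charge. Nothing else is drawn in the step: no catalyst, no acid or base, no solvent molecule.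

No hydrogen changes place here. N8 keeps its hydrogen and its methyl group, C3 keeps its hydrogen, and each hydroxyl group stays on its own atom. The ethyl group is what changes nitrogen: C7-N8 breaks, and C7-N1 is the new bond that takes the ethyl group onto N1. N8 finds its new partner in C3, where N8-C3 forms. So the nitrogen-carbon bond of the amine adds across the double bond of the other molecule, with N8 going to C3 and C7 going to N1. At the saddle point the reacting atoms N1, C3, N8 and C7 form a ring of four atoms. In the product, `C[CH2:7][N:1](O)[CH:3](O)[NH:8]C`, C3 is a saturated carbon bearing two nitrogens, a hydroxyl group and a hydrogen, and N1 now bears the ethyl group beside its hydroxyl group.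

Both barriers are electronic energies in the gas phase, counted from the separated molecules, on geometries from B3LYP-D3(BJ)/def2-SVP. This step's barrier is 70.4 kcal/mol at M06-2X/def2-TZVP and 69.1 kcal/mol at ωB97M-V/def2-TZVP: it moves by -1.3 kcal/mol. Eight of ten of the 106 steps of its class computed alike show a move between -1.7 kcal/mol and 0.0 kcal/mol, with a median of -0.8 kcal/mol: this step lies inside that span. Add the class's median to a barrier at M06-2X/def2-TZVP: in eight of ten or more of these steps the sum lay within 0.9 kcal/mol of the barrier at ωB97M-V/def2-TZVP; on a next step of the class allow for as much. On this step itself 70.4 kcal/mol with the median added gives 69.6 kcal/mol, 0.5 kcal/mol from the 69.1 kcal/mol at ωB97M-V/def2-TZVP: within that allowance; taken as it is, the barrier at M06-2X/def2-TZVP misses that at ωB97M-V/def2-TZVP by 1.3 kcal/mol; this step is itself among the 106 steps counted.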